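Three bonds have to change in `CC(C)(C=O)[C:9]#[CH:3].C[S:5][OH:4]>>CC(C)(C=O)/[CH:9]=[CH:3]/[S@@:5](C)=[O:4]`: O4-H4 breaks, C9-H4 forms and C3-S5 forms. Let us read the two molecules slowly. In `[CH:3]#[C:9]C(C)(C)C=O` the triple bond joins C9 and C3. C3 carries one hydrogen, and C9 carries a carbon with two methyl groups and an aldehyde group. In `C[S:5][OH:4]` the hydrogen H4 sits on O4, and S5 holds O4 and a methyl group. The drawing on the board sends H4 to C9 and S5 to C3, the S5-O4 single bond becomes a double bond, and the triple bond ends up as a double bond in `C[S@@](=O)/C=C/C(C)(C)C=O`.

The same two molecules can also be joined the other way round, as in `CC(C)(C=O)[C:9]#[CH:3].C[S:5][OH:4]>>CC(C)(C=O)[C:9](=[CH2:3])[S@@:5](C)=[O:4]`. Again O4-H4 breaks, but here C3-H4 forms and C9-S5 forms. In `[CH2:3]=[C:9]([S@@:5](C)=[O:4])C(C)(C)C=O` C9 holds the sulfur, and C3 ends up with two hydrogens. We call the first drawing the sulfur at less substituted carbon path, and the second the sulfur at more substituted carbon path.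

That leaves us with some open questions. How far has each bond come at each saddle point? How high does each barrier stand? And where do the two transition states differ?

As we follow the bonds, bond orders are Wiberg bond orders in the IAO basis and charges are IAO charges, at B3LYP-D3(BJ)/def2-SVP. We take the path with sulfur on C3 and look at its two new bonds. The calculation finds that C3-S5 stands at 49% of its change in bond order at the transition state of the sulfur at less substituted carbon path, and C9-H4 stands at 34% of its change in bond order. What of H4, caught between O4 and C9? At the transition state of the sulfur at less substituted carbon path, O4-H4 and C9-H4 are about equally far along.

On the other path we put these questions to C9-S5 and C3-H4. Here C9-S5 stands at 45% of its change in bond order at the transition state of the sulfur at more substituted carbon path, and C3-H4 stands at 38% of its change in bond order. And H4, now between O4 and C3? O4-H4 and C3-H4 are about equally far along at the transition state of the sulfur at more substituted carbon path.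

Now we want heights, both measured from one common zero. Energies are given in electronic energy at ωB97M-V/def2-TZVP//B3LYP-D3(BJ)/def2-SVP in the gas phase and a barrier is counted from the separated molecules, unless something else is named. Set side by side, the barrier in electronic energy above the separated molecules at ωB97M-V/def2-TZVP//B3LYP-D3(BJ)/def2-SVP in the gas phase on the sulfur at more substituted carbon path, 12.8 kcal/mol, and that on the sulfur at less substituted carbon path, 13.4 kcal/mol, are about the same. Written as a gap, the barrier in electronic energy above the separated molecules at ωB97M-V/def2-TZVP//B3LYP-D3(BJ)/def2-SVP in the gas phase of the sulfur at less substituted carbon path and that of the sulfur at more substituted carbon path lie 0.6 kcal/mol apart, which counts as about the same. Our verdict on the board reads plainly: the sulfur at more substituted carbon path and the sulfur at less substituted carbon path lie too close to name a winner.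

What about the far side of each path? In the calculation, the reaction energy in electronic energy between the separate, relaxed molecules of the two sides at ωB97M-V/def2-TZVP//B3LYP-D3(BJ)/def2-SVP in the gas phase on the sulfur at more substituted carbon path, -30.2 kcal/mol, and that on the sulfur at less substituted carbon path, -31.2 kcal/mol, are about the same.

Back to the saddle points, and to what they share: the two paths are about the same in the share of its change in bond order that O4-H4 has made, the charge on O4 and the charge on H4, all at the transition state. What differs, then? We look at the two carbons of the old triple bond. The path with sulfur on C3 has -0.18 e on C9 at the transition state of the sulfur at less substituted carbon path and -0.23 e on C3. The other path has -0.04 e on C9 at the transition state of the sulfur at more substituted carbon path and -0.36 e on C3. And S5, present in both drawings? The charge on S5 at the transition state of the sulfur at less substituted carbon path, 0.65 e, is more positive than that at the transition state of the sulfur at more substituted carbon path, 0.61 e.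

One line stays for us to write beside the gap on the board: the barrier in electronic energy above the separated molecules at B3LYP-D3(BJ)/def2-SVP in the gas phase on the sulfur at less substituted carbon path, 7.7 kcal/mol, is higher than that on the sulfur at more substituted carbon path, 6.2 kcal/mol.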